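We start at the reactant end of the path, with the whole change on the board: `O=[C:6]([C:7]#[CH:9])[NH2:3]>>O=[C:6]=[C:7]=[CH:9][NH2:3]`. Take the left side. C6 carries the carbonyl oxygen, the amino nitrogen N3 and C7, and C7 is joined by a triple bond to C9, which bears one hydrogen. Now the right side. The oxygen still sits on C6, the nitrogen now sits on C9, and the oxygen and the three carbons make one unbroken chain of double bonds.

The list of changes can be read straight off the drawing. N3-C9 forms. N3-C6 breaks. C6-C7 rises to a double bond. C7-C9 is triple on the left and double on the right. The nitrogen has moved from one end of the three-carbon chain to the other, within a single molecule. In the transition state the calculation finds N3, C6, C7 and C9 in a ring of four atoms.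

Some things are open for us. Where on the path does the transition state lie? How high is it? And do N3-C9 and N3-C6 change together, or one after the other?

For what comes, energies are given in electronic energy at B3LYP-D3(BJ)/def2-SVP in the gas phase, unless something else is named, and a barrier is counted from the minimum at the reactant end of the path. Throughout, the charges are IAO charges and the bond orders are of Wiberg's kind, in the IAO basis.

The first thing to locate on the board is the top of the climb. The transition state comes at 42% of the stretch of the path in which the bonds change. We stand at that spot and look at the two bonds on the nitrogen, N3-C9 and N3-C6. 42% into the stretch of the path in which the bonds change, the electronic energy at B3LYP-D3(BJ)/def2-SVP in the gas phase stands at 66.2 kcal/mol above the minimum at the reactant end of the path; N3-C9 is 1.88 Å long (bond order 0.51), N3-C6 is 1.57 Å long (0.82). For the barrier itself we have a barrier in electronic energy above the minimum at the reactant end of the path at B3LYP-D3(BJ)/def2-SVP in the gas phase that comes to 66.2 kcal/mol. Right beside it stands a barrier in electronic energy above the minimum at the reactant end of the path at ωB97M-V/def2-TZVP//B3LYP-D3(BJ)/def2-SVP in the gas phase that comes to 65.0 kcal/mol.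

Where does that put the transition state, if we go by the bonds and their progress? Judged by how far the bond changes have come, the transition state is early.

Back to our question on the two bonds of the nitrogen, taking each on its own. N3-C9 reaches half of its change at 45% of the stretch of the path in which the bonds change, and N3-C6 reaches half of its change at 50% of that stretch.

And the shape of the whole path: is there a resting place anywhere on the way across? The path runs in two stages through a single transition state, with no minimum between them.

We move on to the close of the stretch and look once more at the nitrogen and its two carbons, C9 and C6. 100% into the stretch of the path in which the bonds change, the electronic energy at B3LYP-D3(BJ)/def2-SVP in the gas phase stands at 13.1 kcal/mol above the minimum at the reactant end of the path; N3-C9 is 1.41 Å long (bond order 1.16), N3-C6 is 2.91 Å long (0.04). The point at 100% of that stretch is not the path's end: its energy stands 17.4 kcal/mol above the minimum at the product end of the path. The calculation gives a reaction energy of -4.3 kcal/mol in electronic energy between the minima at the two ends of the path at B3LYP-D3(BJ)/def2-SVP in the gas phase.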